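`C[C@@H:1]([C:8](=O)[O:9]O)[NH2:6]`

I start with what is drawn. C1 carries a methyl group, a hydrogen and the amino nitrogen N6. C8 sits next to C1 as a carbonyl carbon, and it carries the peroxy oxygen O9. O9 is joined to a further oxygen that bears a hydrogen. The reaction as drawn is `C[C@@H:1]([C:8](=O)[O:9]O)[NH2:6]>>C[C@@H:1]([O:9]O)[C:8](=O)[NH2:6]`. I read the swap off it. C8-N6 forms and C1-O9 forms. C8-O9 breaks and C1-N6 breaks. That makes two bonds formed and two broken, and the methyl group stays on C1. At the transition state the reacting atoms form a ring of four atoms.

What would one expect from the structures alone? The forecaster reasoned that this tight closed-shell ring would decide the height of the barrier. It expected the nitrogen lone pair to lean onto the electrophilic C8 first. It reasoned that the peroxy oxygen would then detach from C8 and swing over to C1. The forecaster concluded that C8-N6 should change before C1-O9. It expected two phases along the path, nitrogen bridging and then oxygen transfer. The forecaster judged that the transition state would be late because the oxygen migration would come after the saddle, but that inference is mistaken: bond changes still to come make a transition state earlier, not later.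

Now I follow the path. I fix the terms first. Unless something else is named, an energy here is an electronic energy at B3LYP-D3(BJ)/def2-SVP in the gas phase, and a barrier is counted from the minimum at the reactant end of the path. By bond order is meant the Wiberg bond order in the IAO basis, by charge the IAO charge.

Where does the transition state lie? The transition state comes at 55% of the stretch of the path in which the bonds change. At the saddle I watch N6 and its two bonds, C8-N6 and C1-N6. 55% into the stretch of the path in which the bonds change, the electronic energy at B3LYP-D3(BJ)/def2-SVP in the gas phase stands at 84.1 kcal/mol above the minimum at the reactant end of the path; C8-N6 is 1.45 Å long (bond order 0.92), C1-O9 is 2.29 Å long (0.18), C8-O9 is 1.58 Å long (0.62), C1-N6 is 2.28 Å long (0.29). I compare those two bonds directly. At the transition state, C8-N6 and C1-N6 are about equally far along. On its place along the reaction, the blind forecast that the transition state would be late does not hold: judged by how far the bond changes have come at the transition state, 51% on average (under 40% early, over 60% late), the transition state is central; the per cent of the stretch says where it lies on the way, which is another measure.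

How high is the climb to that saddle? The calculation gives a barrier in electronic energy above the minimum at the reactant end of the path at ωB97M-V/def2-TZVP//B3LYP-D3(BJ)/def2-SVP in the gas phase that comes to 84.0 kcal/mol. Beside it stands a barrier in electronic energy above the minimum at the reactant end of the path at B3LYP-D3(BJ)/def2-SVP in the gas phase that comes to 84.1 kcal/mol. The blind forecast of 58.0 kcal/mol for the barrier in electronic energy above the minimum at the reactant end of the path at B3LYP-D3(BJ)/def2-SVP in the gas phase came out 26.1 kcal/mol too low.

Do the bonds change together or one after the other? Along the path C8-O9 lags behind C8-N6, and along the path C1-N6 changes before C1-O9. I pin that down bond by bond, starting with N6. C8-N6 reaches half of its change at 28% of the stretch of the path in which the bonds change, and C1-N6 reaches half of its change at 45% of that stretch. Now O9. C8-O9 reaches half of its change at 59% of that stretch, and C1-O9 reaches half of its change at 71% of that stretch. The blind forecast that C8-N6 would change before C1-O9 along the path holds: along the path C8-N6 changes before C1-O9. As to the shape of the path, the forecast that the path would run in two stages does not hold: the path has a single stage.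

Next I watch O9 and its two bonds, C1-O9 and C8-O9. 100% into the stretch of the path in which the bonds change, the electronic energy at B3LYP-D3(BJ)/def2-SVP in the gas phase stands at 34.0 kcal/mol above the minimum at the reactant end of the path; C8-N6 is 1.36 Å long (bond order 1.20), C1-O9 is 1.67 Å long (0.82), C8-O9 is 2.11 Å long (0.06), C1-N6 is 2.41 Å long (0.01). At 100% of that stretch the path is not yet at its end: the energy there lies 38.2 kcal/mol above the minimum at the product end of the path. The whole step carries a -4.2 kcal/mol reaction energy in electronic energy between the minima at the two ends of the path at B3LYP-D3(BJ)/def2-SVP in the gas phase.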